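What do the drawn structures show about the reacting atoms? In `[H]/N=[C:1](/C=C)[OH:3]` the carbon C1 carries three groups: the imine nitrogen by a double bond, a vinyl group, and the hydroxyl oxygen O3. The partner `[CH:2]#[CH:7]` is plain acetylene, with a hydrogen on each of C2 and C7 and nothing else. In the product `[H]/N=[C:1](C=C)\[CH:2]=[CH:7]/[OH:3]` the two acetylene carbons stand between C1 and O3. Read bond by bond, C1-C2 forms, C7-O3 forms, and C1-O3 breaks. The reacting atoms C1, C2, C7 and O3 form a ring of four atoms at the transition state.

What would one make of this without a computer? The forecaster reasoned that a four-centre transfer of a group across a triple bond is electronically unfavourable. It reasoned that acetylene offers no polar handle to either partner. The forecaster thought that the imine nitrogen and the vinyl group could spread charge at C1, and that the lone pairs of O3 could let it bridge between the two carbons. Even so, a high barrier was expected. As to sequence, the forecaster pictured C1-C2 changing before C1-O3. The transition state should then lie midway, the forecaster argued, since O3 would stand between its two carbons there. The forecaster inferred that a lagging oxygen transfer would give the path a second phase behind the saddle, so that two stages were expected.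

Before any height can be weighed, its terms have to be known: energies are given in electronic energy at B3LYP-D3(BJ)/def2-SVP in the gas phase, unless something else is named, and a barrier is counted from the complex of the two partners. The same holds for any statement on the bonds: bond orders are Wiberg bond orders in the IAO basis.

Where on the path does the top lie, and where do the four atoms stand there? In the calculation, at 25% of the stretch of the path in which the bonds change the electronic energy at B3LYP-D3(BJ)/def2-SVP in the gas phase is 64.1 kcal/mol above the complex of the two partners, with C1-C2 at 2.31 Å (bond order 0.23), C7-O3 at 1.61 Å (0.63), C1-O3 at 1.59 Å (0.67). On the placement of that saddle point, the blind forecast that the transition state would be central does not hold: judged by how far the bond changes have come, the transition state is early.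

How high is the climb? The path's own level yields a barrier in electronic energy above the complex of the two partners at B3LYP-D3(BJ)/def2-SVP in the gas phase that comes to 64.1 kcal/mol. A second level on the same geometry returns a barrier in electronic energy above the complex of the two partners at ωB97M-V/def2-TZVP//B3LYP-D3(BJ)/def2-SVP in the gas phase that comes to 67.2 kcal/mol. The blind forecast of 58.0 kcal/mol for the barrier in electronic energy above the complex of the two partners at B3LYP-D3(BJ)/def2-SVP in the gas phase was 6.1 kcal/mol too low.

Which of the two bonds at C1 changes sooner? For that pair, the blind forecast that C1-C2 would change before C1-O3 along the path has the numbers leaning against it: the bond orders at the transition state put C1-O3 ahead, though its lead is not wide enough on every measure for a firm call.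

Does anything interrupt the descent on the product side? Regarding the profile as a whole, the forecast that the path would run in two stages does not hold: the path runs in one stage.

What remains to be looked at is the product end, where the question is whether O3 has left C1 and how the two new bonds stand: at 99% of the stretch of the path in which the bonds change the electronic energy at B3LYP-D3(BJ)/def2-SVP in the gas phase is 22.9 kcal/mol below the complex of the two partners, with C1-C2 at 1.50 Å (bond order 0.99), C7-O3 at 1.37 Å (1.04), C1-O3 at 2.65 Å (0.01).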